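Both reactions join the same ketene, `C[CH:5]=[C:2]=O`, to an aldehyde: `[O:8]=[CH:1]c1cc(F)cc(F)c1` in the 3,5-difluorophenyl member and `[O:8]=[CH:1]C(F)F` in the difluoromethyl member. A methyl group sits on C5 in both. The group that varies sits directly on C1, the carbonyl carbon of the aldehyde, an atom that gains a bond. Two bonds form, C5-C1 and C2-O8, while C5-C2 and C1-O8 each drop to a single bond. The product in each case is a four-membered ring that holds one oxygen.

The forecaster pictured C5 as the nucleophilic end of the ketene and C1 as the electrophilic partner. It reasoned that the difluoromethyl group would withdraw electrons strongly and purely by induction. That pull should lower the acceptor orbital of the carbonyl. The forecaster thought the aryl ring would have to give up its conjugation with the carbonyl once C1 pyramidalized. The difluoromethyl group would have no such conjugation to lose. The aryl group's capacity to delocalize charge was expected to offset part of this. The forecaster concluded that the difluoromethyl member would have the lower barrier, and it guessed the size of the gap as well.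

What follows is electronic energy at ωB97M-V/def2-TZVP on geometries from B3LYP-D3(BJ)/def2-SVP in the gas phase wherever nothing else is named, with each barrier counted from the separated molecules. The blind forecast that the difluoromethyl member would have the lower barrier holds: the barrier in electronic energy above the separated molecules at ωB97M-V/def2-TZVP//B3LYP-D3(BJ)/def2-SVP in the gas phase for the 3,5-difluorophenyl member, 24.3 kcal/mol, is higher than that for the difluoromethyl member, 20.6 kcal/mol. On the size of the gap, the blind forecast of 3.0 kcal/mol for the gap by which the difluoromethyl member would lie below the other, both barriers taken in electronic energy above the separated molecules at ωB97M-V/def2-TZVP//B3LYP-D3(BJ)/def2-SVP in the gas phase, came out 0.7 kcal/mol too small, which counts as a hit. In the calculation, the barrier in electronic energy above the separated molecules at ωB97M-V/def2-TZVP//B3LYP-D3(BJ)/def2-SVP in the gas phase of the difluoromethyl member lies 3.7 kcal/mol below that of the 3,5-difluorophenyl member.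

Now the two transition states. Take C5-C1, the new bond at the carbon that carries the changed group. In the optimised structures, C5-C1 at the transition state of the 3,5-difluorophenyl member, 2.44 Å, is longer than that bond at the transition state of the difluoromethyl member, 2.15 Å. At the other end of the forming ring stands C2-O8, the new bond from the central ketene carbon to the aldehyde oxygen. Here C2-O8 at the transition state of the difluoromethyl member, 1.99 Å, is longer than that bond at the transition state of the 3,5-difluorophenyl member, 1.72 Å.

How far have the bonds come at these two points? The scale for that question is simple to state: the bond orders are of Wiberg's kind, in the IAO basis, at B3LYP-D3(BJ)/def2-SVP. The mean share of their change in bond order that the two forming bonds have made at the transition state of the 3,5-difluorophenyl member, 36%, and that at the transition state of the difluoromethyl member, 32%, are about the same. Bond by bond, at the transition state of the 3,5-difluorophenyl member, C2-O8 is further along than C5-C1. On how evenly the two new bonds form, the synchronicity at the transition state of the difluoromethyl member, 0.90, is larger than that at the transition state of the 3,5-difluorophenyl member, 0.70. As for the place on the path, the transition state is early in both members.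

Where the step ends is the next question. For the step as a whole, the reaction energy in electronic energy between the separate, relaxed molecules of the two sides at ωB97M-V/def2-TZVP//B3LYP-D3(BJ)/def2-SVP in the gas phase for the difluoromethyl member, -38.1 kcal/mol, is lower than that for the 3,5-difluorophenyl member, -32.5 kcal/mol. Read once more on the same geometries, the barrier in electronic energy above the separated molecules at B3LYP-D3(BJ)/def2-SVP in the gas phase for the difluoromethyl member, 17.1 kcal/mol, is lower than that for the 3,5-difluorophenyl member, 18.8 kcal/mol.

And the C2-O8 distance at the transition state: how does it go with the barrier in this pair?

In this pair the lower barrier in electronic energy above the separated molecules at ωB97M-V/def2-TZVP//B3LYP-D3(BJ)/def2-SVP in the gas phase goes with the longer C2-O8 distance at the transition state.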